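Which bonds have to be made and broken when `[cH:5]1[cH:10][n:3][n:7][cH:8][n:9]1.CC(=O)N[CH:11]=[CH2:2]>>CC(=O)N[C@H:11]1[C@@H:8]2[N:7]=[N:3][C@@H:10]([CH:5]=[N:9]2)[CH2:2]1` runs, and how high is the barrier?

The step drawn here, read from left to right, is a Diels-Alder reaction of an azine with an alkene.

Two bonds have to be made, and both join the alkene to the ring of the azine: C10-C2 forms and C8-C11 forms. No bond breaks outright; the rest of the change lies in bond orders. Start with the azine, `[cH:5]1[cH:10][n:3][n:7][cH:8][n:9]1`. It is a six-membered ring of three carbons and three nitrogens, running C5, C10, N3, N7, C8, N9 and back to C5, with N3 and N7 adjacent and N9 alone between C8 and C5. Each of the three ring carbons bears one hydrogen. C10 and C8 sit opposite each other in the ring, and these two atoms take the new bonds. The alkene, `[CH2:2]=[CH:11]NC(C)=O`, is an acetamide whose nitrogen bears a vinyl group. C11 is the vinyl carbon that carries that nitrogen and one hydrogen; C2 is the terminal methylene with two hydrogens.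

Inside the azine, C10-N3 drops to a single bond, N7-C8 drops to a single bond, C5-C10 drops to a single bond and C8-N9 drops to a single bond, while N3-N7 rises to a double bond and C5-N9 rises to a double bond. In the alkene, C2-C11 drops to a single bond. What is new in the product, `CC(=O)N[C@@H:11]1[CH2:2][C@@H:10]2[CH:5]=[N:9][C@H:8]1[N:7]=[N:3]2`, is a bicyclic cage: C8 and C10 are bridgeheads joined by three two-atom bridges, one of them C2 and C11. C8 and C10 each bear one hydrogen, C11 bears the amide nitrogen and one hydrogen, and C2 bears two hydrogens.

Gas phase, electronic energies, barriers from the separated molecules; the geometries come from B3LYP-D3(BJ)/def2-SVP.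

At B3LYP/def2-SVP this step's barrier is 25.6 kcal/mol, at B3LYP-D3(BJ)/def2-SVP 16.4 kcal/mol: a move by -9.2 kcal/mol.

That move has a median of -10.9 kcal/mol in its class (221 steps computed alike) and runs from -12.2 kcal/mol to -9.5 kcal/mol in eight of ten: this step lies over the upper end of that span.

Add the class's median to a barrier at B3LYP/def2-SVP: in eight of ten or more of these steps the sum lay within 1.4 kcal/mol of the barrier at B3LYP-D3(BJ)/def2-SVP; on a next step of the class allow for as much.

Held against this step: the sum, 14.7 kcal/mol, lies 1.7 kcal/mol from the barrier at B3LYP-D3(BJ)/def2-SVP, 16.4 kcal/mol: outside the allowance.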